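`[H]/[N:1]=[C:3](\O)[N:4](C)[C:7](C)(C)C`

A hydroxyl group sits on C3, one hydrogen on N1, and a methyl group and a tert-butyl group on N4 in the reaction as drawn: `[H]/[N:1]=[C:3](\O)[N:4](C)[C:7](C)(C)C>>C/[N:4]=[C:3](\O)[NH:1][C:7](C)(C)C`. In this step a carbon-nitrogen bond forms, a carbon-nitrogen bond breaks, a carbon-nitrogen single bond becomes a double bond and a carbon-nitrogen double bond becomes a single bond; the steps of its class, steps that start from one molecule, taken from two public data sets and computed anew, all share this pattern of bonds between the same elements. The sorting looks at the changing bonds and at which of them share an atom, at nothing beyond in the molecule; the members hold up to 9 non-hydrogen atoms. The reactant is an isourea in which C3 is joined to the hydroxyl oxygen, to N1 by a double bond and to N4 by a single bond. C3 is the one atom between the two nitrogens, N1 an imine nitrogen with hydrogen as its sole substituent and N4 a nitrogen with three carbon neighbours: C3, the methyl carbon and C7. C7 is the central carbon of the tert-butyl group, bonded to three methyl groups and to N4. The bond C7-N4 breaks and the new bond C7-N1 forms, which carries the tert-butyl group from N4 to N1 across C3. In the same step C3-N1 drops to a single bond and N4-C3 rises to a double bond. At the saddle point the reacting atoms C7, N1, C3 and N4 form a ring of four atoms. The product is an isourea isomeric with the reactant: N1 now bears the tert-butyl group beside its hydrogen, and N4 bears the methyl group as its sole substituent. On geometries from B3LYP-D3(BJ)/def2-SVP throughout: electronic energies in the gas phase, with barriers from the minimum at the reactant end of the path. This step's barrier is 68.2 kcal/mol at B3LYP/def2-SVP and 68.8 kcal/mol at B3LYP-D3(BJ)/def2-SVP: it moves by +0.6 kcal/mol. Eight of ten of the 83 steps of its class computed alike show a move between -0.8 kcal/mol and +0.7 kcal/mol, with a median of 0.0 kcal/mol: this step lies inside that span. Between B3LYP/def2-SVP and B3LYP-D3(BJ)/def2-SVP the class's median move is small, 0.0 kcal/mol: on a next step of this class computed alike it is the allowance that counts: 0.8 kcal/mol around the barrier at B3LYP/def2-SVP with the median added, as in eight of ten or more of these steps. If nothing is added, this step's barrier at B3LYP/def2-SVP is 0.6 kcal/mol off the one at B3LYP-D3(BJ)/def2-SVP; with the median added the sum reads 68.2 kcal/mol and misses by 0.6 kcal/mol: within the allowance. The 83 steps counted include this step.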